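`CC(C)(C)c1ccc(N(C(=O)[CH2:5][Cl:9])[C@H](C(=O)NCc2ccccc2)c2cccnc2)cc1.COC(=O)C[S-:2]`

On first sight of the structures the eye goes to the sulfur anion S2 and to the methylene carbon C5 that carries Cl9: `CC(C)(C)c1ccc(N(C(=O)[CH2:5][Cl:9])[C@H](C(=O)NCc2ccccc2)c2cccnc2)cc1.COC(=O)C[S-:2]>>COC(=O)C[S:2][CH2:5]C(=O)N(c1ccc(C(C)(C)C)cc1)[C@H](C(=O)NCc1ccccc1)c1cccnc1.[Cl-:9]`. As drawn, from left to right, this step is a displacement of chloride from a chloroacetamide by a thiolate. The substrate also holds a tertiary amide nitrogen, and C5 stands next to the carbonyl of that amide. The forecaster pictured S2 attacking C5 from the side opposite Cl9, with the three atoms close to collinear. The forecaster reasoned that the neighbouring carbonyl would lower the barrier by spreading the charge around C5. It expected only moderate help from an amide carbonyl, which it judged a weaker acceptor than a ketone. The soft and polarisable thiolate should be a strong nucleophile, and the forecaster expected the nearby ester group to temper its charge only slightly. The forecaster reasoned that the bare anion would bind strongly to the substrate before reaction, and it argued that part of this binding would be given up as S2 moved to the backside of C5. That loss was thought to raise the barrier above what intrinsic reactivity alone would suggest. Chloride should be a good leaving group, and the forecaster expected the step to be clearly exothermic. It concluded that the transition state should be somewhat early. Such a structure would have C5-Cl9 stretched moderately from its normal length and C5-S2 long compared with the product.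

For the energies, unless the sentence names something else, read every energy as free energy (low modes after Grimme, 1 atm) from OrbMol v2 in the gas phase and every barrier as measured from the complex of the two partners. No DFT was run here: OrbMol v2 is a neural network potential fitted to ωB97M-V/def2-TZVPD data; only one starting conformer was followed. For this displacement the calculation reaches a barrier of 3.1 kcal/mol. The blind forecast of 9.0 kcal/mol for the barrier proved 5.9 kcal/mol too high. The two changing bonds come next, and the bond orders are of Wiberg's kind from GFN2-xTB and the charges are GFN2-xTB charges, on the potential's geometries. The optimised structure has C5-S2 with a bond order of 0.29 at the transition state and C5-Cl9 with a bond order of 0.57. For the bond to chlorine the calculation finds a C5-Cl9 distance of 1.84 Å at the reactant end of the path and a C5-Cl9 distance of 2.10 Å at the transition state. The forecast of 2.25 Å for C5-Cl9 proved 0.15 Å too long, which counts as a hit. On the sulfur side the computed geometries give a C5-S2 distance of 1.82 Å at the product end of the path and a C5-S2 distance of 2.59 Å at the transition state. The forecast of 2.55 Å for C5-S2 proved 0.04 Å too short, which counts as a hit.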